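Note to self, one step only, read from the drawing: `c12c(ccc(CCC(c3c(cc([c:3]c3OC[CH:9]=[CH2:6])CC)O[C@@H]3O[C@@H]([C@H]([C@H](O)[C@H]3O)O)CO)=O)c1)cccc2>>c12ccccc1cc(cc2)CCC(c1c(O[C@@H]2O[C@H](CO)[C@@H](O)[C@H](O)[C@H]2O)cc([c:3]2[C@@H:9](COc21)[CH2:6])CC)=O`. C3 is the radical carbon of the benzene ring, and it carries no substituent. One ring neighbour of C3 bears the ethyl group. The other bears the allyloxy oxygen, whose chain runs through a methylene to C9, with C6 as the terminal methylene of the double bond. Beyond the allyloxy carbon, the next ring carbon holds the ketone chain with its naphthyl group, and the one after that holds the sugar unit through oxygen.

As drawn, the step is a five-membered ring closure by an aryl radical onto an allyl group.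

Bond changes as drawn: C9-C3 forms, and C6-C9 becomes single. In the product, C6 carries the radical. C9 is a stereocentre there, bearing C3, C6, the ring methylene and its hydrogen.

Two things to ask about the geometry. How close are C3 and C9 at the saddle? And how much has the length of C6-C9 changed there?

Between C3 and C9, the computation finds C9-C3 of length 2.34 Å at the transition state and C9-C3 at 1.52 Å at the end of the path. The optimised structures have C6-C9 of length 1.32 Å at the path's start, C6-C9 at 1.34 Å in the transition state and C6-C9 at 1.48 Å at the end of the path.

Now the energies: what is the barrier, and where does the step finish? For these numbers, counting starts at the reactant-side minimum, with gas-phase free energy (1 atm, 298 K, low modes after Grimme). Both energies and geometries are those of a neural network potential, OrbMol v2. The radical closure has a 2.4 kcal/mol barrier. The step comes with a reaction energy of -34.5 kcal/mol, from the first minimum to the last. The path was followed from a single initial conformer. The potential stands in for ωB97M-V in def2-TZVPD.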